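A: Begin with what the forecaster could see: the drawn reactant `O=C[CH2:3][CH2:4][C-:8]=[N+:9]=[CH2:1]`, the drawn product `O=C[CH2:3][C:8]([N:9]=[CH2:1])=[CH2:4]`, the list of bonds that change, the method and the medium. It saw no number of the calculation.

B: What do the drawings alone say?

A: In the reactant C3 is bonded to C4, and C4 to C8, which bears the formal negative charge next to the positive N9. In the product C3 is bonded to C8. So C4-C3 breaks and C8-C3 forms. C4-C8 is drawn single in the reactant and rises to a double bond in the product, while C8-N9 drops from a double to a single bond. C3, C4 and C8 make a ring of three atoms at the transition state.

B: And how did the forecaster reason from there?

A: The forecaster pictured C8 as a carbene-like centre that is stabilised by the neighbouring nitrogen. It reasoned that the step is a shift of the C3 group from C4 to C8. The forecaster expected C3 to bridge both carbons, with both partial bonds stretched.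

B: What of the height of the barrier?

A: The forecaster argued that the stabilisation by nitrogen should reduce the drive for the shift. It thought that an alkyl group should migrate with more difficulty than hydrogen, because its orbital is more directional. The forecaster concluded that both effects would put the barrier above that of a simple carbene rearrangement. The aldehyde group was mistakenly thought to be too remote to count, though it is bonded directly to C3, the migrating carbon.

B: And the position of the transition state?

A: The forecaster expected the product to be the stabler side and the step to release energy. It guessed a central transition state, with the forming bond expected to be the longer of the two.

B: Then the geometry of the saddle point. What are the two distances?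

A: The calculation gives 2.01 Å for C4-C3 and 1.91 Å for C8-C3 at the transition state. The guess that the forming bond would be the longer of the two did not hold.

B: Distances are one measure. What about bond orders?

A: A word on definitions: the charges are IAO charges and the bond orders are of Wiberg's kind, in the IAO basis, at B3LYP-D3(BJ)/def2-SVP on the data set's geometries. The calculation gives a C4-C3 bond order of 0.48 at the transition state and a C8-C3 bond order of 0.44. On how far each has come: C4-C3 has made 52% of its change in bond order, and C8-C3 has made 43% of its change in bond order. For the pair, on average the two forming and breaking bonds stand at 47% of their change in bond order.

B: And the bonds around the three-atom ring?

A: The calculation finds a C4-C8 bond order of 1.39, a C8-N9 bond order of 1.38 and a C1-N9 bond order of 1.80.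

B: Now the energies. Under which convention?

A: Here energies are given in electronic energy at B3LYP-D3/TZVP in the gas phase, unless something else is named, and a barrier is counted from the reactant as the data set optimised it on its own. The RGD1 data set gives the energies, at B3LYP-D3/TZVP; ours, on the set's geometries, are the bond orders and charges, at B3LYP-D3(BJ)/def2-SVP; the set assigned the saddle point to this reaction with a trained classifier, and it reports no path followed from it at a DFT level. The data set lists this step in the opposite direction: the side told here as the reactant is the one that it lists as the product, and the barrier told here is counted from the data set's own energies of the saddle point and of that side.

B: How high is the climb?

A: The calculation gives a 51.4 kcal/mol barrier in electronic energy at B3LYP-D3/TZVP in the gas phase (above the reactant as the data set optimised it on its own).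

B: And between the two sides?

A: It gives a -23.2 kcal/mol reaction energy in electronic energy at B3LYP-D3/TZVP in the gas phase (between the molecules of the two sides, each as the data set optimised it on its own). For the way back it gives a reverse barrier of 74.6 kcal/mol in electronic energy at B3LYP-D3/TZVP in the gas phase (above the product as the data set optimised it on its own).

B: Then the verdicts, one by one. The barrier?

A: On the barrier: the blind forecast of 22.0 kcal/mol for the barrier in electronic energy at B3LYP-D3/TZVP in the gas phase (above the reactant as the data set optimised it on its own) came out 29.4 kcal/mol too low.

B: The position of the transition state?

A: On the position: the blind forecast that the transition state would be central holds: the saddle point is central.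

B: The breaking bond?

A: On C4-C3: the blind forecast of 1.85 Å for C4-C3 at the transition state came out 0.16 Å too short.

B: And the forming bond?

A: On C8-C3: the forecast of 2.05 Å for C8-C3 came out 0.14 Å too long, which counts as a hit.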